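Let us start with what we have on the board: `C[O:9][C:4](C)(N)[CH2:2][CH2:7]C>>C[O:9][CH2:2][C:4](C)(N)[CH2:7]C`. On the left, C4 carries a methyl group, an amino group and the oxygen O9, and O9 has a methyl group as its other neighbour. C2 is a methylene next to C4, and it is bonded to C7, a methylene that carries a methyl group. On the right, O9 sits on C2 and C7 sits on C4, with C2 still a methylene bonded to C4. So C4-C7 forms, C2-O9 forms, C2-C7 breaks and C4-O9 breaks. Two bonds form and two break. At the transition state the reacting atoms form a ring of four atoms.

What would we expect from these structures alone? The forecaster reasoned that this exchange would have no low-energy orbital pathway with both groups bridging the same carbon pair at once. It expected a barrier above what any polar or radical step would show. The forecaster reasoned that O9 could bridge C2 and C4 through its lone pairs. It reasoned that C7 would bridge less comfortably for want of lone pairs. The forecaster expected C4-O9 to change before C4-C7. The transition state should then sit near the middle of the path. The forecaster concluded that the single barrier would divide the path into two recognisable stages.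

Now we turn to the calculation, where the level is B3LYP-D3(BJ)/def2-SVP in the gas phase and the energies are given in electronic energy, unless something else is named; a barrier is counted from the minimum at the reactant end of the path. Throughout, by bond order is meant the Wiberg bond order in the IAO basis, by charge the IAO charge.

Where does the transition state lie? The transition state comes at 64% of the stretch of the path in which the bonds change. For C4-C7, C2-O9, C2-C7 and C4-O9 we find that at 64% of the stretch of the path in which the bonds change the electronic energy at B3LYP-D3(BJ)/def2-SVP in the gas phase is 90.7 kcal/mol above the minimum at the reactant end of the path, with C4-C7 at 2.26 Å (bond order 0.25), C2-O9 at 1.98 Å (0.32), C2-C7 at 2.06 Å (0.44), C4-O9 at 2.43 Å (0.08). The blind forecast that the transition state would be central holds: judged by how far the bond changes have come at the transition state, 52% on average (under 40% early, over 60% late), the transition state is central; the per cent of the stretch says where it lies on the way, which is another measure.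

How high is the barrier? The calculation gives a barrier in electronic energy above the minimum at the reactant end of the path at ωB97M-V/def2-TZVP//B3LYP-D3(BJ)/def2-SVP in the gas phase that comes to 95.8 kcal/mol. Beside it we set a barrier in electronic energy above the minimum at the reactant end of the path at B3LYP-D3(BJ)/def2-SVP in the gas phase that comes to 90.7 kcal/mol. The blind forecast of 56.0 kcal/mol for the barrier in electronic energy above the minimum at the reactant end of the path at B3LYP-D3(BJ)/def2-SVP in the gas phase lies 34.7 kcal/mol under the calculated value.

Do the four bonds change together or one after the other? Along the path C4-O9 changes before C2-C7, and along the path C4-O9 changes before C2-O9. Bond by bond, C4-O9 is half changed at 29% of the stretch of the path in which the bonds change, and C2-C7 is half changed at 61% of that stretch. For the two remaining bonds, C2-O9 is half changed at 71% of that stretch, and C4-C7 is half changed at 75% of that stretch. The sequence: the blind forecast that C4-O9 would change before C4-C7 along the path holds: along the path C4-O9 changes before C4-C7. As for the shape of the path, the forecast that the path would run in two stages does not hold: the path has a single stage.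

Then we go on along the path to look at C2-O9 and C4-C7 once more: at 100% of the stretch of the path in which the bonds change the electronic energy at B3LYP-D3(BJ)/def2-SVP in the gas phase is 37.6 kcal/mol above the minimum at the reactant end of the path, with C4-C7 at 1.91 Å (bond order 0.82), C2-O9 at 1.43 Å (0.95), C2-C7 at 2.50 Å (0.02), C4-O9 at 2.50 Å (0.03). At 100% of that stretch the path is not yet at its end: the energy there lies 29.9 kcal/mol above the minimum at the product end of the path. For the step we have a 7.7 kcal/mol reaction energy in electronic energy between the minima at the two ends of the path at B3LYP-D3(BJ)/def2-SVP in the gas phase.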